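In `CC[C:8](=[O:9])/[C:3](C(=O)OC)=[C:7](/C)[O:2][C:5](C)=O>>CC/[C:8]([O:9][C:5](C)=O)=[C:3](\C(=O)OC)[C:7](C)=[O:2]`, O9-C5 forms and O2-C5 breaks. The step drawn here, read from left to right, is a 1,5-shift of an acyl group between the two oxygens of an enol ester of a 1,3-dicarbonyl compound. The reactant `CC[C:8](=[O:9])/[C:3](C(=O)OC)=[C:7](/C)[O:2][C:5](C)=O` is built around the carbon-carbon double bond C3-C7. C3 bears a methyl ester group and the propanoyl group, whose carbonyl carbon is C8; C8 carries an ethyl group and is double-bonded to O9. C7 bears a methyl group and O2, and O2 links it to C5, the carbonyl carbon of an acetyl group. C5 carries a methyl group and a carbonyl oxygen that has no label. As drawn, O2 and the propanoyl group stand on one side of the C3-C7 double bond, and the methyl group of C7 and the ester group on the other. O2 and O9 are the two ends of the five-atom chain O2, C7, C3, C8, O9, and C5 is bonded to the O2 end. C3-C7 drops to a single bond, C8-C3 rises to a double bond, O9-C8 drops to a single bond and C7-O2 rises to a double bond. In the product `CC/[C:8]([O:9][C:5](C)=O)=[C:3](/[C:7](C)=[O:2])C(=O)OC` the new carbon-carbon double bond joins C8 and C3, and C8 now bears the acetoxy group through O9, with its ethyl group on the same side of that double bond as the ester group of C3. C7 is now a ketone carbon, double-bonded to O2 and bearing its methyl group. The geometries come from B3LYP-D3(BJ)/def2-SVP; the barriers, electronic energies in the gas phase, count from the reactant at its lowest located minimum. The barrier of this step: 9.5 kcal/mol at B3LYP/def2-SVP; 10.2 kcal/mol at B3LYP-D3(BJ)/def2-SVP; the move, +0.7 kcal/mol. Among the 160 steps of its class computed alike the median move is -0.1 kcal/mol; between -1.7 kcal/mol and +0.3 kcal/mol lie eight of ten: this step lies over the upper end of that span. A small median move, -0.1 kcal/mol: on a next step of this class computed alike allow for 1.6 kcal/mol around the barrier at B3LYP/def2-SVP with the median added: so near the sum came to the barrier at B3LYP-D3(BJ)/def2-SVP in eight of ten or more of these steps. This step's own sum, 9.4 kcal/mol, misses its barrier at B3LYP-D3(BJ)/def2-SVP by 0.8 kcal/mol: within the allowance.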